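The bonds that have to form in `C[c:5]1[n:9][cH:3][cH:11][n:7][n:2]1.CC(C)(C)[CH:8]=[CH2:10]>>CC(C)(C)[C@H:8]1[C@:5]2(C)[N:9]=[CH:3][C@@H:11]([N:7]=[N:2]2)[CH2:10]1` are C5-C8 and C11-C10, and as drawn no bond breaks outright. As drawn, from left to right, this step is a Diels-Alder reaction of an azine with an alkene.

The azine `C[c:5]1[n:9][cH:3][cH:11][n:7][n:2]1` is a six-membered ring of three nitrogen atoms and three carbon atoms. Read round from the carbon that carries the methyl group, the ring runs C5, N9, C3, C11, N7, N2 and back to C5. N2 and N7 are bonded directly to each other, whereas N9 stands between C5 and C3. C5 and C11 lie opposite each other in the ring, with N9 and C3 on one side of them and N2 and N7 on the other. The alkene `C=CC(C)(C)C` brings the two carbons that bridge this gap.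

At the reacting atoms, the four positions differ as drawn. C5 carries the methyl group and has two nitrogen neighbours, N2 and N9. C11 carries a hydrogen and has one nitrogen neighbour, N7, and one carbon neighbour, C3, which also carries a hydrogen. On the alkene, C8 carries a tert-butyl group and a hydrogen, while C10 is a methylene end with two hydrogens.

The drawn structures also fix what happens to the bonds that stay. C8-C10 drops to a single bond. In the ring, C5-N2, C5-N9, N7-C11 and C3-C11 each drop to a single bond. N2-N7 rises to a double bond, and N9-C3 rises to a double bond.

Every atom of both reactants remains in the product `CC(C)(C)[C@@H:8]1[CH2:10][C@H:11]2[CH:3]=[N:9][C@:5]1(C)[N:2]=[N:7]2`. There, C5 and C11 are the bridgeheads of a bicyclic cage, linked by three bridges of two atoms each: N2 and N7, N9 and C3, C8 and C10. C5 now has four bonds to non-hydrogen atoms: to its methyl carbon, N2, N9 and C8. C11 keeps its hydrogen. The drawn connectivity joins the methyl-bearing C5 to the tert-butyl-bearing C8, and the hydrogen-bearing C11 to the methylene end C10, so the methyl and tert-butyl groups stand on neighbouring carbons in the product.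

At B3LYP-D3(BJ)/def2-SVP in the gas phase: electronic energies, counted from the complex of the two partners; a bond's progress is the share made of its change in Wiberg bond order between the path's two ends. The step has a barrier of 29.1 kcal/mol and a reaction energy of -2.8 kcal/mol. At the saddle point C5-C8 measures 2.31 Å (bond order 0.34) and C11-C10 measures 2.01 Å (bond order 0.48). 43%: so far, on the mean, the two forming bonds have come at the saddle point; over 422 steps of the class, computed alike, the median is 42%, and the middle eight tenths run from 39% to 45%: this step lies inside that span. Cut in two at their median reaction energy, -5.7 kcal/mol, these steps part so: the more downhill half has its saddle points at a median of 41%, the other half at 44%: in this class the bonds have come less far at the saddle points of the more downhill steps; this step is of the less downhill half. Taken class by class, 167 classes computed alike: the classes' saddle points lie at a median of 26% in the third with the most downhill median reaction energies (-107.9 kcal/mol to -35.0 kcal/mol), 39% in the middle third, 51% in the third at the uphill end (-7.8 kcal/mol to +38.4 kcal/mol); this step's class, at -5.7 kcal/mol, belongs to the last third; for related steps textbooks know this direction, the more downhill the earlier the saddle point, as the Hammond postulate. On a next step of this step's class allow for 3 points to either side of the class's median: eight of ten or more of its steps lie within that; less far the more downhill that next step is. B3LYP-D3(BJ)/def2-SVP puts this step's reaction energy too high: on the same geometries ωB97M-V/def2-TZVP gives -9.1 kcal/mol. At ωB97M-V/def2-TZVP the median reaction energy for this step's class would be about -12 kcal/mol in place of -5.7 kcal/mol.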